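`C=C[N:9]=[N+:1]=[N-:7].CC(=O)N(C)C[C:3]#[CH:5]`

Notes on this one, for when I come back to it. Bonds to make: N9-C5 and N7-C3. Bonds to break: none are drawn as breaking. Two other bonds still need watching. C5-C3 is the triple bond of the alkyne on the left and a ring bond on the right. N1-N7 belongs to the azide chain on the left and is a ring bond on the right.

The step as drawn: `C=C[N:9]=[N+:1]=[N-:7].CC(=O)N(C)C[C:3]#[CH:5]>>C=C[n:9]1[n:1][n:7][c:3](CN(C)C(C)=O)[cH:5]1`

The step drawn here, read from left to right, is a 1,3-dipolar cycloaddition of an azide to an alkyne.

Reading the left side atom by atom. The azide is the chain N9, N1, N7, with N1 in the middle carrying the formal positive charge and N7 at the end carrying the formal negative charge. N9 also holds the vinyl group. In the alkyne, C5 is the terminal carbon and carries the hydrogen, while C3 holds the methylene group that leads to the amide nitrogen, which in turn bears a methyl group and an acetyl group.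

Now the right side. The product has a five-membered ring. Walking around it: N9, N1, N7, C3, C5 and back to N9. The vinyl group stays on N9, the methylene group stays on C3, and the hydrogen stays on C5. So N9 ends up next to C5, and N7 next to C3, with N1 between N9 and N7.

For the energies, unless the sentence names something else, read every energy as electronic energy at B3LYP-D3(BJ)/def2-SVP in the gas phase and every barrier as measured from the complex of the two partners. For the bonds, bond orders are Wiberg bond orders in the IAO basis and charges are IAO charges.

Watch the pairs N9, C5 and N7, C3, the atoms that end up bonded. At 25% of the stretch of the path in which the bonds change, the electronic energy at B3LYP-D3(BJ)/def2-SVP in the gas phase is 17.6 kcal/mol above the complex of the two partners, with N9-C5 at 2.28 Å (bond order 0.20), N7-C3 at 2.25 Å (0.21).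

Where does the transition state lie? The transition state comes at 32% of the stretch of the path in which the bonds change.

How high does it stand? The calculation gives a barrier of 18.1 kcal/mol above the complex of the two partners, in electronic energy at B3LYP-D3(BJ)/def2-SVP in the gas phase. Beside it stands a barrier of 22.6 kcal/mol above the complex of the two partners, in electronic energy at ωB97M-V/def2-TZVP//B3LYP-D3(BJ)/def2-SVP in the gas phase.

How far have the two forming bonds come at the transition state? At the transition state the two forming bonds stand, on average, at 22% of their change in bond order; under 40% counts as early and over 60% as late, so it is early; the per cent of the stretch measures something else, the place on the way.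

Along the path the bonds change in one stage.

Back to the atoms N9, C5, N7 and C3. At 96% of the stretch of the path in which the bonds change, the electronic energy at B3LYP-D3(BJ)/def2-SVP in the gas phase is 43.9 kcal/mol below the complex of the two partners, with N9-C5 at 1.50 Å (bond order 1.13), N7-C3 at 1.40 Å (1.24).

The path goes on beyond the point at 96% of that stretch: the energy there is still 24.2 kcal/mol above the minimum at the product end of the path. The computed step comes with a -68.1 kcal/mol reaction energy between the minima at the two ends of the path, in electronic energy at B3LYP-D3(BJ)/def2-SVP in the gas phase.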